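Student: How would I estimate how high the barrier is when this acid gives up carbon dioxide, and what the reaction energy comes to?

Here is the problem as it is set. Take the reaction `O=[C:2]([OH:3])[CH:8](O)O>>O[CH2:8]O.O=[C:2]=[O:3]`. Wanted are the barrier above the reactant and the reaction energy. The RGD1 data set gives the saddle point and the energies: electronic energies at B3LYP-D3/TZVP in the gas phase, each side as the set optimised it, each molecule on its own. Ours, on the set's geometries, are the bond orders (Wiberg, IAO basis) and the IAO charges, at B3LYP-D3(BJ)/def2-SVP. The set assigned the saddle point to this reaction with a trained classifier, and it reports no path followed from it at a DFT level.

Read the structures to begin with. In the reactant `O=[C:2]([OH:3])[CH:8](O)O`, the acid hydrogen H3 sits on O3, O3 sits on the carboxyl carbon C2, and C2 is bonded to C8, which bears two hydroxyl groups. In the products, the former H3 is found on C8, and C2 with O3 belongs to carbon dioxide. So C8-H3 forms, while O3-H3 breaks and C8-C2 breaks. The four reacting atoms H3, O3, C2 and C8 close a ring of four atoms at the transition state.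

How high should such a barrier be? The forecaster reasoned that a hydrogen shift in so tight a ring would be costly. It reasoned that C8 would have to take on carbanion-like character as C2 departs. The forecaster thought the two hydroxyl groups would pull the barrier down only a little, and it expected the functional to give values on the low side. For the geometry, the forecaster judged that the carbon-carbon bond should be strongly stretched, because the carbon dioxide unit would have to begin opening toward linearity. The hydrogen was expected to sit partly transferred between O3 and C8.

Now the computed case. The climb comes out as a 74.6 kcal/mol barrier above the reactant. On that height, the blind forecast of 64.0 kcal/mol for the barrier lies 10.6 kcal/mol under the calculated value. The balance between the two sides is a reaction energy of -9.6 kcal/mol. For the way back the data set has a reverse barrier above the separate products that comes to 84.2 kcal/mol.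

What does the four-atom ring look like? The optimised saddle point has lengths of 1.46 Å for C8-H3 and 1.27 Å for O3-H3 and 1.99 Å for C8-C2 at the transition state. The forecast of 1.28 Å for O3-H3 is 0.01 Å longer than the calculated value and counts as a hit. As for the breaking carbon-carbon bond, the forecast of 1.95 Å for C8-C2 is 0.04 Å shorter than the calculated value and counts as a hit. How far each bond has come in bond order is the last question: C8-H3 has made 27% of its change in bond order, O3-H3 has made 62% of its change in bond order, and C8-C2 has made 55% of its change in bond order.

In short: a barrier of 74.6 kcal/mol above the reactant at B3LYP-D3/TZVP; a reaction energy of -9.6 kcal/mol at B3LYP-D3/TZVP.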